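`CC(C)c1cc[n:5][c:8]([N:9]=[N+:2]=[N-:1])c1`

Student: Which bonds change in this step, and what can its barrier tell me about a further step of the same class?

Tutor: Start with what stands at the reacting atoms: an azide group on C8 of a pyridine ring, with the ring nitrogen N5 as the neighbour of C8. Here is the drawing: `CC(C)c1cc[n:5][c:8]([N:9]=[N+:2]=[N-:1])c1>>CC(C)c1cc[n:5]2[c:8](c1)[n:9][n:2][n:1]2`. The step drawn here, read from left to right, is an azide-tetrazole ring closure.

The azide group of the reactant holds three nitrogens: N9 is bonded to C8, N2 stands in the middle with a formal plus charge, and N1 stands at the end with a formal minus charge. N5 has its two ring neighbours and carries no substituent. An isopropyl group stands on the ring carbon opposite N5. One new bond is drawn, N5-N1, and it closes a second ring onto the pyridine ring. This new ring has five members, four nitrogens and one carbon: N5, C8, N9, N2 and N1. It shares the bond between N5 and C8 with the six-membered ring. C8-N9 gains double-bond character. The product is drawn with no formal charges.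

Every barrier here is an electronic energy at B3LYP-D3(BJ)/def2-SVP; the zero of every barrier is the reactant at its lowest located minimum; no structure was relaxed in a solvent model: each such model acts on the gas-phase geometries as they are. For this step a barrier of 20.3 kcal/mol in the gas phase stands beside one of 18.8 kcal/mol in a conductor-like polarizable continuum model of acetonitrile, and the shift is -1.5 kcal/mol. With 414 steps of this class counted, the shift of the barrier has -1.2 kcal/mol as its median and -1.8 kcal/mol to -0.5 kcal/mol as the span of eight in ten; this step, itself counted, lies within that span. If a further step of this class is in question, the barrier in the gas phase less 1.2 kcal/mol serves as the estimate of the one in the conductor-like model of acetonitrile; the margin on that is 0.7 kcal/mol, the farthest that the span runs from its median; no error of a continuum model is in that margin, only the spread of the shift; the margin of this class is larger than half of its median shift (0.7 kcal/mol against 1.2 kcal/mol): in eight of ten counted steps the barrier shifts the same way, by -1.8 kcal/mol at one end and -0.5 kcal/mol at the other. Taking this step as the case, 20.3 kcal/mol less 1.2 kcal/mol is 19.1 kcal/mol, while the conductor-like model of acetonitrile gives 18.8 kcal/mol, and that leaves 0.3 kcal/mol, inside the margin; the barrier in the gas phase, left as it is, lies 1.5 kcal/mol from the value computed in the conductor-like model of acetonitrile.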